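Let us put the reaction on the board: `CCC[C:6]([CH:5]=[CH2:7])=[CH2:1].NC(=O)[CH:3]=[CH2:8]>>CCC[C:6]1=[CH:5][CH2:7][C@@H:3](C(N)=O)[CH2:8][CH2:1]1`. On the left partner the two reacting ends are the methylene carbons C1 and C7. C6, next to C1, carries a propyl chain, and C5, next to C7, carries a hydrogen. On the right partner C3 carries the carbamoyl group and C8 is a methylene end. Two new bonds form, C7-C3 and C1-C8, and a six-membered ring closes. C5-C6 rises to a double bond. C6-C1, C7-C5 and C3-C8 each drop to a single bond. The step drawn here, read from left to right, is a Diels-Alder reaction. The transition state we have in hand is endo, with the amide carbonyl group s-cis to the reacting C3-C8 double bond.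

There is one saddle point here, and we want to talk about its barrier. How high is it? In which kind of energy do we quote it, and from which starting point do we count?

Let us fix a convention. The setting, unless another is named: electronic energy, ωB97M-V/def2-TZVP//B3LYP-D3(BJ)/def2-SVP, the gas phase, with a barrier measured from the separated molecules. In that setting the calculation places the saddle point at a 16.5 kcal/mol barrier at ωB97M-V/def2-TZVP//B3LYP-D3(BJ)/def2-SVP in the gas phase, in electronic energy, above the separated molecules. With zero-point energy included, we write down an 18.2 kcal/mol barrier at ωB97M-V/def2-TZVP//B3LYP-D3(BJ)/def2-SVP in the gas phase, in electronic energy with zero-point energy, above the separated molecules. The enthalpy entry on our board is a 17.4 kcal/mol barrier at ωB97M-V/def2-TZVP//B3LYP-D3(BJ)/def2-SVP in the gas phase, in enthalpy, above the separated molecules.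

Next comes a different kind of quantity. The free energy of activation is the difference in Gibbs free energy between the transition state and the starting state. For the saddle point the computed value is a 31.7 kcal/mol barrier at ωB97M-V/def2-TZVP//B3LYP-D3(BJ)/def2-SVP in the gas phase, in free energy (harmonic, 1 atm), above the separated molecules. Treating the low modes differently, we arrive at a 32.1 kcal/mol barrier at ωB97M-V/def2-TZVP//B3LYP-D3(BJ)/def2-SVP in the gas phase, in free energy (low modes after Grimme, 1 atm), above the separated molecules. Now the standard state: the harmonic treatment gives a 29.8 kcal/mol barrier at ωB97M-V/def2-TZVP//B3LYP-D3(BJ)/def2-SVP in the gas phase, in free energy (harmonic, 1 M), above the separated molecules. The Grimme treatment gives a 30.2 kcal/mol barrier at ωB97M-V/def2-TZVP//B3LYP-D3(BJ)/def2-SVP in the gas phase, in free energy (low modes after Grimme, 1 M), above the separated molecules.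

All of these count from the separated molecules. Is there a second place to start the count? The calculation has an 18.6 kcal/mol barrier at ωB97M-V/def2-TZVP//B3LYP-D3(BJ)/def2-SVP in the gas phase, in electronic energy, above the complex of the two partners. Our free-energy entry from the same start is a 22.0 kcal/mol barrier at ωB97M-V/def2-TZVP//B3LYP-D3(BJ)/def2-SVP in the gas phase, in free energy (low modes after Grimme, 1 atm), above the complex of the two partners. How far apart do the two zeros lie? Counted from the complex of the two partners the barrier in electronic energy at B3LYP-D3(BJ)/def2-SVP in the gas phase is 3.8 kcal/mol higher than counted from the separated molecules. Keep basis-set superposition in mind: with a double-zeta basis, partners that sit close use each other's basis functions, so the complex and the saddle point both come out a few kcal/mol too low relative to the separated molecules.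

Where does the step lead? The step has a reaction energy of -40.3 kcal/mol at ωB97M-V/def2-TZVP//B3LYP-D3(BJ)/def2-SVP in the gas phase, in electronic energy, between the minima at the two ends of the path. The calculation gives a reaction energy of -38.8 kcal/mol at B3LYP-D3(BJ)/def2-SVP in the gas phase, in electronic energy, between the minima at the two ends of the path.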